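In `Cl[C:2](=[CH2:7])[CH:8]=[O:1].CCO[CH:9]=[C:3](C)C>>CCO[C@@H:9]1[O:1][CH:8]=[C:2](Cl)[CH2:7][C:3]1(C)C` I have to make two bonds, C7-C3 and O1-C9. Nothing breaks outright. C7-C2 drops to a single bond. C8-O1 drops to a single bond. C3-C9 drops to a single bond. C2-C8 rises to a double bond. The chlorine stays on C2, the ethoxy group stays on C9, and the two methyl groups stay on C3. The step drawn here, read from left to right, is a hetero-Diels-Alder reaction of a heterodiene with an alkene. The transition state is endo, and its reacting atoms form a ring of six atoms.

How high is the climb to that saddle point? One saddle point carries several correct answers. Which kind of energy do I quote? Where do I start the count? I fix a convention before I touch a number. Here the level is ωB97M-V/def2-TZVP//B3LYP-D3(BJ)/def2-SVP in the gas phase, energies are told in electronic energy and a barrier is measured from the separated molecules, save where something else is named. On that footing the calculation gives a barrier of 14.1 kcal/mol above the separated molecules, in electronic energy at ωB97M-V/def2-TZVP//B3LYP-D3(BJ)/def2-SVP in the gas phase. Bare electronic energy is where I begin.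

Now I work through the other kinds of energy, one at a time. The zero-point correction brings me to a barrier of 16.4 kcal/mol above the separated molecules, in electronic energy with zero-point energy at ωB97M-V/def2-TZVP//B3LYP-D3(BJ)/def2-SVP in the gas phase. The enthalpy of activation is the heat taken up at constant pressure in going from the starting point to the transition state. For this saddle point I write down a barrier of 15.5 kcal/mol above the separated molecules, in enthalpy at ωB97M-V/def2-TZVP//B3LYP-D3(BJ)/def2-SVP in the gas phase. I move on to free energy and note a barrier of 30.5 kcal/mol above the separated molecules, in free energy (harmonic, 1 atm) at ωB97M-V/def2-TZVP//B3LYP-D3(BJ)/def2-SVP in the gas phase. A separate treatment of the low modes brings a barrier of 30.7 kcal/mol above the separated molecules, in free energy (low modes after Grimme, 1 atm) at ωB97M-V/def2-TZVP//B3LYP-D3(BJ)/def2-SVP in the gas phase. Then I switch the standard state and have a barrier of 28.8 kcal/mol above the separated molecules, in free energy (low modes after Grimme, 1 M) at ωB97M-V/def2-TZVP//B3LYP-D3(BJ)/def2-SVP in the gas phase. The harmonic treatment in that same state stands at a barrier of 28.6 kcal/mol above the separated molecules, in free energy (harmonic, 1 M) at ωB97M-V/def2-TZVP//B3LYP-D3(BJ)/def2-SVP in the gas phase.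

Next comes the starting point. Two partners can begin apart, or they can begin from the complex they form. From the complex I take a barrier of 20.5 kcal/mol above the complex of the two partners, in electronic energy at ωB97M-V/def2-TZVP//B3LYP-D3(BJ)/def2-SVP in the gas phase. The same start in free energy carries a barrier of 23.8 kcal/mol above the complex of the two partners, in free energy (low modes after Grimme, 1 atm) at ωB97M-V/def2-TZVP//B3LYP-D3(BJ)/def2-SVP in the gas phase. How far apart do the two zeros lie? Counted from the complex of the two partners the barrier in electronic energy at B3LYP-D3(BJ)/def2-SVP in the gas phase is 8.9 kcal/mol higher than counted from the separated molecules. One caution: in a basis of this size each partner borrows the other's basis functions once the two are close, which lowers the complex and the transition state by a few kcal/mol against the separated molecules (basis-set superposition).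

Where does the step lead? This step has a reaction energy of -25.9 kcal/mol between the minima at the two ends of the path, in electronic energy at B3LYP-D3(BJ)/def2-SVP in the gas phase. The same path has a reaction energy of -30.0 kcal/mol between the minima at the two ends of the path, in electronic energy at ωB97M-V/def2-TZVP//B3LYP-D3(BJ)/def2-SVP in the gas phase.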